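How does this step rearrange its atoms, and how much does its barrier depend on the kind of calculation used?

Begin with the groups around the reacting atoms, as drawn: `COC(=O)O[CH2:7][C:8](=O)[N:1]=[N+:4]=[N-:2]>>COC(=O)O[CH2:7][N:1]=[C:8]=O.[N:4]#[N:2]`. As drawn, from left to right, this step is a Curtius rearrangement.

The reactant `COC(=O)O[CH2:7][C:8](=O)[N:1]=[N+:4]=[N-:2]` is an acyl azide. Its methylene carbon C7 bears two hydrogens and an oxygen, and that oxygen links it to a methyl carbonate group. The remaining bond of C7 goes to the carbonyl carbon C8. Besides its double bond to oxygen, C8 holds a single bond to N1, the inner end of the azide chain. Along that chain, N1 is double-bonded to N4, which carries the formal positive charge, and N4 is double-bonded to the terminal N2, which carries the formal negative charge. The reacting atoms are therefore C7, C8, N1, N4 and N2. The carbonate group stands on C7 through its oxygen, one atom away from the reacting centre, and none of its own bonds appears among those that change.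

Five bonds change in this step. C7-C8 breaks and C7-N1 forms, which moves C7 from the carbonyl carbon onto the nitrogen. N1-N4 breaks as well, separating the azide chain between its inner and central atoms. C8-N1 rises to a double bond, and N4-N2 rises to a triple bond.

Two neutral molecules stand on the right. In the isocyanate `COC(=O)O[CH2:7][N:1]=[C:8]=O`, N1 now bears C7 and is double-bonded to C8, which keeps its oxygen. N4 and N2 leave as dinitrogen, `N#N`.

Both barriers are electronic energies in the gas phase, counted from the reactant at its lowest located minimum, on geometries from B3LYP-D3(BJ)/def2-SVP. This step's barrier reads 34.8 kcal/mol at M06-2X/def2-TZVP and 31.0 kcal/mol at ωB97M-V/def2-TZVP, a move by -3.8 kcal/mol. The class's own record, 203 steps computed alike: a median move of -3.8 kcal/mol, eight of ten from -4.3 kcal/mol to -3.4 kcal/mol: this step lies inside that span. What to allow for on a next step of this class computed alike: 0.5 kcal/mol around the barrier at M06-2X/def2-TZVP with the class's median added, as in eight of ten or more of these steps. On this step itself 34.8 kcal/mol with the median added gives 31.0 kcal/mol, 0.0 kcal/mol from the 31.0 kcal/mol at ωB97M-V/def2-TZVP: within that allowance.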